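`N#Cc1ccc([C@@H:8]2[CH:6]=[CH:5][CH2:3][O:2][S@:9]2=O)cc1`

A: The bonds to break are C8-S9 and C3-O2 in `N#Cc1ccc([C@@H:8]2[CH:6]=[CH:5][CH2:3][O:2][S@:9]2=O)cc1>>N#Cc1ccc(/[CH:8]=[CH:6]\[CH:5]=[CH2:3])cc1.O=[S:9]=[O:2]`. None is drawn as forming, and the right side shows two separate molecules.

B: Read me the left side.

A: It holds a six-membered ring of C8, C6, C5, C3, O2 and S9. C8 carries one hydrogen and a phenyl ring with a cyano group in the para position, and it is bonded to S9. C6 and C5 share the double bond of the ring. C3 is a methylene group bonded to O2. S9 carries a further oxygen outside the ring, doubly bonded, and both C8 and S9 are stereocentres as drawn. As drawn, from left to right, this step is a retro-hetero-Diels-Alder loss of sulfur dioxide from a sultine to a diene.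

B: Then the right side.

A: C8-C6 rises to a double bond, C5-C3 rises to a double bond, and C6-C5 drops to a single bond. O2-S9 rises to a double bond, and S9 with its two oxygens is the sulfur dioxide. The carbons C8, C6, C5 and C3 make up the chain of the diene, and the cyanophenyl group stays on C8.

B: So C8-S9 and C3-O2 break, and S9 leaves the ring with both its oxygens. Put energies and bond orders on a common footing.

A: Agreed. Barriers are counted from the minimum at the reactant end of the path; unless something else is named they are given in electronic energy, in the gas phase, at B3LYP-D3(BJ)/def2-SVP. The bond orders are of Wiberg's kind, in the IAO basis.

B: How long are C8-S9 and C3-O2 partway up the climb?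

A: 25% into the stretch of the path in which the bonds change, the electronic energy at B3LYP-D3(BJ)/def2-SVP in the gas phase stands at 9.6 kcal/mol above the minimum at the reactant end of the path; C8-S9 is 2.17 Å long (bond order 0.60), C3-O2 is 1.47 Å long (0.89).

B: Where does the transition state lie?

A: The transition state comes at 54% of the stretch of the path in which the bonds change. Judged by how far the bond changes have come at the transition state, 57% on average (under 40% early, over 60% late), the transition state is central; the per cent of the stretch says where it lies on the way, which is another measure. The reacting atoms there form a ring of six atoms, endo in shape. Along the path the bonds change in one stage.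

B: How high is that saddle point?

A: The climb comes out as a barrier of 22.5 kcal/mol in electronic energy above the minimum at the reactant end of the path at B3LYP-D3(BJ)/def2-SVP in the gas phase. Right beside it stands a barrier of 28.7 kcal/mol in electronic energy above the minimum at the reactant end of the path at ωB97M-V/def2-TZVP//B3LYP-D3(BJ)/def2-SVP in the gas phase.

B: How far apart do C8 and S9 stand, and C3 and O2, past the saddle point?

A: 98% into the stretch of the path in which the bonds change, the electronic energy at B3LYP-D3(BJ)/def2-SVP in the gas phase stands at 13.0 kcal/mol above the minimum at the reactant end of the path; C8-S9 is 2.75 Å long (bond order 0.08), C3-O2 is 2.58 Å long (0.05). The point at 98% of that stretch is not the path's end: its energy stands 3.5 kcal/mol above the minimum at the product end of the path. The step comes with a 9.5 kcal/mol reaction energy in electronic energy between the minima at the two ends of the path at B3LYP-D3(BJ)/def2-SVP in the gas phase.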